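Which bonds are new and which are gone when the two molecules on the left of this step become the one molecule on the right, and what sits at the reacting atoms? The step as drawn is `C[C:3](C)=[O+:8][O-:1].CC(C)(C)[OH:5]>>CC(C)(C)[O:5][C:3](C)(C)[O:8][OH:1]`. On the left, `C[C:3](C)=[O+:8][O-:1]` carries two methyl groups on C3, and `CC(C)(C)[OH:5]` carries on O5 a carbon bearing three methyl groups. As drawn, from left to right, this step is an addition of the O-H bond of a single water or alcohol molecule across a carbonyl oxide, computed in the gas phase. In the carbonyl oxide, C3 is doubly bonded to O8, which bears a formal positive charge, and O8 is bonded to O1, which bears a formal negative charge. In the alcohol, O5 holds H5 as well as its carbon. The product `CC(C)(C)[O:5][C:3](C)(C)[O:8][OH:1]` is one neutral molecule, with no formal charge on any atom. Two bonds are new on this side, C3-O5 and O1-H5. O5-H5 is gone: H5 passes from O5 to O1, which becomes the end of a hydroperoxide group on C3. C3-O8 drops to a single bond. C3 carries four single bonds, to its two methyl groups, to O5 and to O8, and O5 is an ether oxygen between C3 and the carbon with the three methyl groups. Both levels are run on one set of geometries, from B3LYP-D3(BJ)/def2-SVP; the comparison is of electronic energies in the gas phase; reaction energies are differences between the separate, relaxed molecules of the two sides. From M06-2X/def2-TZVP to ωB97M-V/def2-TZVP this step's reaction energy goes from -39.4 kcal/mol to -37.9 kcal/mol, a shift of +1.5 kcal/mol. Among the 95 steps counted for this class, the shift has its median at +1.6 kcal/mol; +0.5 kcal/mol to +2.2 kcal/mol holds eight of ten; among those counted, this step lies inside that span. For a further step in this class, its reaction energy at M06-2X/def2-TZVP plus 1.6 kcal/mol stands for the one at ωB97M-V/def2-TZVP, with a margin of 1.1 kcal/mol (how far the span above reaches from its median); what the margin covers is the shift's spread among the counted steps, not the error of either level. Worked on this step, -39.4 kcal/mol plus 1.6 kcal/mol makes -37.8 kcal/mol; the value computed at ωB97M-V/def2-TZVP is -37.9 kcal/mol; the difference, 0.1 kcal/mol, is inside the margin.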